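`N[C:1](O)=[N+:3]=[CH-:5].C[CH2:4]C`

Notes to self, groups at the reacting atoms first. C1 in `N[C:1](O)=[N+:3]=[CH-:5]` carries an amino group and a hydroxyl group and is doubly bonded to N3, which has a formal positive charge and a second double bond, to C5. C5 ends the chain, with one hydrogen and a formal negative charge; C1 and N3 bear no hydrogen as drawn. The partner, `C[CH2:4]C`, is propane: C4 is its central carbon, with two methyl groups, H4 and one other hydrogen. Drawn whole, the step is `N[C:1](O)=[N+:3]=[CH-:5].C[CH2:4]C>>C[CH:4](C)/[CH:5]=[N:3]\[CH:1](N)O`.

What changes in this step is this: a carbon-carbon bond forms, a carbon-hydrogen bond forms, a carbon-hydrogen bond breaks and a carbon-nitrogen double bond becomes a single bond; the class of this step holds steps that start from two molecules, taken from a public data set and computed anew, that share one pattern of such changes with it. Of a structure only the changing bonds, and which of them have an atom in common, decide on membership; 10 non-hydrogen atoms is the largest member's size.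

One molecule of each goes in and one molecule comes out. C4-H4 breaks and C4-C5 forms, which joins the central carbon of propane to the negatively charged end of the chain. C1-H4 forms at the other end of the chain, on the carbon with the amino and hydroxyl groups, and C1-N3 drops to a single bond. New in the product are an isopropyl group on C5 and a hydrogen on C1: C1 now bears the former H4, the amino group, the hydroxyl group and N3 through four single bonds, and the formal charges on N3 and C5 are gone.

B3LYP-D3(BJ)/def2-SVP for energies, geometries and harmonic frequencies alike, ideal gases at 298.15 K and 1 atm each; in this class two molecules meet at the saddle point, and barriers count from the separated molecules. To the electronic barrier are added the changes in zero-point energy and thermal enthalpy and the entropy term, which is minus the temperature times the change in entropy. In electronic energy the barrier is 37.1 kcal/mol, in free energy 46.9 kcal/mol: this step's correction comes to +9.8 kcal/mol. +11.7 kcal/mol is the entropy term by itself: where two molecules moved and turned freely, one unit does so at the saddle point, and the rest has become vibration. +9.7 kcal/mol is the median correction over 64 of the class's steps, and +8.0 kcal/mol to +11.4 kcal/mol holds four in five of them; the step told here lies inside that range. To estimate a further step of this class, add 9.7 kcal/mol to its electronic barrier and expect to be within 1.7 kcal/mol, as for at least four in five counted steps. On this step the rule predicts 46.8 kcal/mol, the calculation finds 46.9 kcal/mol, 0.1 kcal/mol away, inside the margin.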